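The tert-butyl member: `CC(C)(C)[C:7]1=[CH:2][C@@H:3]2[O:8][C:10](=O)[C@@:11]1(Cl)[CH:1]=[CH:5]2>>O=[C:10]=[O:8].CC(C)(C)[c:7]1[c:11](Cl)[cH:1][cH:5][cH:3][cH:2]1`. The bromo member: `O=[C:10]1[O:8][C@@H:3]2[CH:5]=[CH:1][C@@:11]1(Cl)[C:7](Br)=[CH:2]2>>O=[C:10]=[O:8].Cl[c:11]1[cH:1][cH:5][cH:3][cH:2][c:7]1Br`. The pair shown is made of two reactions of a single class: from left to right as drawn, a retro-Diels-Alder loss of carbon dioxide from the bicyclic adduct of a 2-pyrone and an alkyne each time.

Both members share one frame on the left-hand side: a bicycle with bridgeheads C3 and C11, joined by three two-atom bridges, namely the lactone bridge O8-C10 and the two alkene bridges C1-C5 and C7-C2. Chlorine stands on bridgehead C11 in both. The right-hand side of each holds two molecules: carbon dioxide, which contains C10 and O8, and a benzene ring made of C7, C11, C1, C5, C3 and C2.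

Two bonds are gone on the right: C11-C10 and C3-O8. No new pair of atoms is joined. O8-C10 rises to a double bond in carbon dioxide. C11-C1, C11-C7, C5-C3 and C3-C2, single on the left, gain double-bond character in the benzene ring, where C1-C5 and C7-C2, the double bonds of the left, are ring bonds.

The one change between the members is the group on C7: the tert-butyl member carries a tert-butyl group there, the bromo member a bromine atom. On the left, C7 is directly joined to C11, which carries the breaking bond C11-C10, and C3, with the breaking bond C3-O8, is two bonds off through C2. On the right, the group stands on the ring carbon next to the one bearing chlorine.

In the solvent model no structure is relaxed again: reactants and products stand as optimised in the gas phase; a difference of 1.0 kcal/mol or less is too close to call; above that, the lower reaction energy is the more negative or less positive one; what is compared throughout is the electronic reaction energy at B3LYP-D3(BJ)/def2-SVP; both reaction energies are defined alike: the difference between the separate, relaxed molecules of the two sides, with the left-hand side subtracted. In the gas phase, -49.1 kcal/mol is computed as the reaction energy of the tert-butyl member, -53.3 kcal/mol as that of the bromo member, so that the bromo member lies 4.2 kcal/mol lower. The tert-butyl member's reaction energy in a conductor-like polarizable continuum model of toluene amounts to -47.4 kcal/mol, the bromo member's to -51.7 kcal/mol; the two differ by 4.3 kcal/mol, with the bromo member the lower. The difference, the bromo member's reaction energy less the tert-butyl member's, is itself a reaction energy: that of a formal exchange, the bromo member's reaction run forwards and the tert-butyl member's run backwards. From the gas phase to the conductor-like model of toluene, +1.7 kcal/mol is the shift of the tert-butyl member's reaction energy and +1.6 kcal/mol that of the bromo member's; that takes the difference from -4.2 kcal/mol to -4.3 kcal/mol: a change of 0.1 kcal/mol. The count for this class covers 326 pairs built from 245 reactions: one reaction energy shifts by 1.6 kcal/mol and a pair's difference by 0.1 kcal/mol (median sizes); in eight pairs out of ten the difference changes by 0.3 kcal/mol at most; a lower member is named in the gas phase in 247 pairs; in the conductor-like model of toluene that member stays lower in 239, gives way in none, and the call is too close in 8; this pair was itself counted. If the pair is a new one of this class, carry the difference in the gas phase over unchanged; eight times out of ten the difference in the conductor-like model of toluene lies within 0.3 kcal/mol of that; the ranking is kept in 239 of 247 ranked pairs; one reaction energy alone shifts by 1.6 kcal/mol in the median, at least double the 0.1 kcal/mol of a difference; whether the continuum model is right in itself, these counts do not say. In this pair the difference changes by 0.1 kcal/mol, within the rule's 0.3 kcal/mol; the ranking is the same both times: the bromo member lies lower in the gas phase and in the conductor-like model of toluene.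

How often such an estimate holds was counted on some computed cases of the class; for further cases it may hold less often.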